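`C[N+:1]([C-:2](c1cccc(F)c1)[CH:7]=[CH2:6])=[CH2:3]`

On C2 of the reactant sit two carbon groups: a phenyl ring with a fluorine meta to the point of attachment, and a vinyl group made up of C7 and C6. Next door, N1 carries a methyl group and a methylene end, C3. The step as drawn is `C[N+:1]([C-:2](c1cccc(F)c1)[CH:7]=[CH2:6])=[CH2:3]>>C[N:1]1[C:2](c2cccc(F)c2)=[CH:7][CH2:6][CH2:3]1`. The step drawn here, read from left to right, is a 1,5-electrocyclisation of a C-vinyl azomethine ylide.

The starting molecule, `[CH2:6]=[CH:7][C-:2](c1cccc(F)c1)[N+:1](=[CH2:3])C`, is drawn with a formal negative charge on C2 and a formal positive charge on N1, and N1 has a double bond to C3. The reacting atoms make an open chain of five: C3, N1, C2, C7, C6. Each end of that chain is a methylene carbon with two hydrogens and no other substituent, and C7 carries one hydrogen. The methyl group on N1 and the aryl ring on C2 are attached to the chain, and the fluorine stands on the ring, away from the reacting atoms.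

The two ends of the chain meet: C3-C6 forms. It is the one new sigma bond, and no bond breaks as drawn. C2-C7 rises to a double bond. N1-C3 drops to a single bond, and C7-C6 drops to a single bond.

The product, `C[N:1]1[CH2:3][CH2:6][CH:7]=[C:2]1c1cccc(F)c1`, has a new five-membered ring of N1, C2, C7, C6 and C3, with the double bond between C2 and C7 inside the ring. It carries no formal charges, and N1 now bears three single bonds.

Both barriers are electronic energies in the gas phase, counted from the reactant at its lowest located minimum, on geometries from B3LYP-D3(BJ)/def2-SVP. At B3LYP/def2-SVP this step's barrier is 10.7 kcal/mol, at B3LYP-D3(BJ)/def2-SVP 10.7 kcal/mol: a move by 0.0 kcal/mol. Eight of ten of the 93 steps of its class computed alike show a move between -1.0 kcal/mol and +0.1 kcal/mol, with a median of -0.5 kcal/mol: this step lies inside that span. Between B3LYP/def2-SVP and B3LYP-D3(BJ)/def2-SVP the class's median move is small, -0.5 kcal/mol: on a next step of this class computed alike it is the allowance that counts: 0.6 kcal/mol around the barrier at B3LYP/def2-SVP with the median added, as in eight of ten or more of these steps. On this step itself 10.7 kcal/mol with the median added gives 10.2 kcal/mol, 0.5 kcal/mol from the 10.7 kcal/mol at B3LYP-D3(BJ)/def2-SVP: within that allowance; with nothing added the two barriers lie 0.0 kcal/mol apart; this step is one of the 93 steps counted.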